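In the drawn reaction `FC(F)[C:9]#[N+:3][S-:4].CO[C:5]1=[CH:1]CCC1=O>>CO[C@@:5]12C(=O)CC[C@@H:1]1[C:9](C(F)F)=[N:3][S:4]2`, C9 carries a difluoromethyl group, C5 a methoxy group and a ketone carbon, and C1 one hydrogen and a ring methylene. The step drawn here, read from left to right, is a 1,3-dipolar cycloaddition of a nitrile sulfide to an alkene. The left side holds two molecules. In the nitrile sulfide, C9 is triply bonded to N3, and N3 is bonded to S4; N3 bears a formal positive charge and S4 a formal negative charge. The alkene is a cyclopentenone, a five-membered ring holding a ketone group and one carbon-carbon double bond. That double bond is C1-C5. The right side holds one molecule, which has no formal charges. C9-C1 is a new bond, and S4-C5 is a new bond. C1-C5 drops to a single bond. C9-N3, a triple bond on the left, is a double bond on the right. No bond between two atoms is gone on the product side. The product has two five-membered rings sharing one bond: a cyclopentanone and a ring of three carbons, one nitrogen and one sulfur. The atoms S4, N3, C9, C1 and C5 make up that second ring. C1 and C5 are stereocentres, each with its configuration drawn. By reaction energy is meant the difference between the separate, relaxed molecules of the two sides; one set of geometries, optimised at B3LYP-D3(BJ)/def2-SVP, serves both levels; the comparison is of electronic energies in the gas phase. From M06-2X/def2-TZVP to ωB97M-V/def2-TZVP this step's reaction energy goes from -48.7 kcal/mol to -55.2 kcal/mol; the shift is -6.5 kcal/mol. Over 792 counted steps of this class, the shift has its median at -6.0 kcal/mol; -6.6 kcal/mol to -5.3 kcal/mol holds eight of ten; this step is among those counted and lies inside that span. For a further step of this class, its reaction energy at M06-2X/def2-TZVP less 6.0 kcal/mol stands for the one at ωB97M-V/def2-TZVP, give or take 0.7 kcal/mol (how far that span reaches from its median); that margin is on the change of level alone. For this step the rule yields -48.7 kcal/mol less 6.0 kcal/mol, that is -54.7 kcal/mol, where ωB97M-V/def2-TZVP gives -55.2 kcal/mol; the two values lie 0.5 kcal/mol apart, inside the margin.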